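How high is the barrier for the step `C[CH:5]=[N+:1]=[N-:6].C[Si](C)(C)CC[C:3]#[CH:7]>>C[Si](C)(C)CC[C:3]1=[CH:7][N:6]=[N:1][C@H:5]1C`, and what does its transition state look like?

The forecaster thought that the chain bearing the silyl group would be nearly neutral electronically and that the alkyne would stay unactivated. The step drawn here, read from left to right, is a 1,3-dipolar cycloaddition of a diazo compound to an alkyne. Partner A is `C[CH:5]=[N+:1]=[N-:6]`, which bears N1, C5 and N6, and partner B is `[CH:7]#[C:3]CC[Si](C)(C)C`, which bears C3 and C7.

Let us look closely at what is drawn before going on. C3 carries the chain with the silyl group, and C7 is the terminal alkyne carbon with its hydrogen. C5 carries a methyl group and a hydrogen. N1 is the central nitrogen with the positive formal charge, and N6 is the end nitrogen with the negative one. Two bonds form, C5-C3 and N6-C7, and the product ring holds five atoms: C3, C7, N6, N1 and C5. In the drawing C5-N1 drops to a single bond and C3-C7 drops to a double bond.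

Now follow the forecast from there. The forecaster reasoned that the methyl group on C5 would mildly raise the nucleophilic character of the diazo unit. The forecaster judged that this unactivated alkyne should face a barrier above that of electron-poor partners. The forecaster assumed that counting from a weakly bound complex would add an entropic cost to the free-energy barrier. The forecaster expected the nucleophilic diazo carbon C5 to keep C5-C3 shorter than N6-C7 at the saddle point. The forecaster concluded that both forming bonds would still be long there and that the transition state should be early.

Now to the calculation. Along the path the bonds change in one stage. The saddle point has a single imaginary frequency of 458i cm-1.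

Take the carbon-carbon contact: the optimised structure has a C5-C3 distance of 2.27 Å at the transition state. The forecast of 2.22 Å for C5-C3 came out 0.05 Å too short, which counts as a hit. At the nitrogen end, the computed structure has an N6-C7 distance of 2.32 Å. The forecast of 2.50 Å for N6-C7 came out 0.18 Å too long. Next comes a C5-C3 distance of 1.50 Å at the product end of the path, with an N6-C7 distance of 1.43 Å.

Now the bonds themselves: by bond order is meant the Wiberg bond order in the IAO basis, by charge the IAO charge, at B3LYP-D3(BJ)/def2-SVP. The saddle point has C5-C3 with a bond order of 0.29 at the transition state and N6-C7 with a bond order of 0.26. Among the bonds already present stand C5-N1 with a bond order of 1.30, C3-C7 with a bond order of 2.57 and N1-N6 with a bond order of 2.28. On average the two forming bonds stand at 26% of their change in bond order. The blind forecast that the transition state would be early holds: the saddle point is early.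

Charge has moved as well: partner A has given up 0.09 e of charge at the transition state, and partner B has taken up 0.09 e of charge at the transition state. Among the frontier orbitals, the gap from the HOMO of partner A to the LUMO of partner B at B3LYP-D3(BJ)/def2-SVP, 6.6 eV, is larger than the gap from the HOMO of partner B to the LUMO of partner A at B3LYP-D3(BJ)/def2-SVP, 5.9 eV.

What remains is the height of the climb. What follows is free energy (harmonic, 1 atm) at B3LYP-D3(BJ)/def2-TZVP on geometries from B3LYP-D3(BJ)/def2-SVP in the gas phase, with each barrier counted from the complex of the two partners, wherever nothing else is named. Over the whole step the calculation gives a reaction energy of -39.0 kcal/mol in free energy (harmonic, 1 atm) between the minima at the two ends of the path at B3LYP-D3(BJ)/def2-TZVP//B3LYP-D3(BJ)/def2-SVP in the gas phase. Bending the partners into their saddle-point shapes has its price: the electronic distortion energy of partner A at B3LYP-D3(BJ)/def2-SVP in the gas phase, 16.4 kcal/mol, is larger than that of partner B, 9.6 kcal/mol. Finally the free-energy barrier: keeping the structures of the saddle point and of the minima on both sides as B3LYP-D3(BJ)/def2-SVP gave them, the barrier in free energy (harmonic, 1 atm) above the complex of the two partners in the gas phase is 20.6 kcal/mol at B3LYP-D3(BJ)/def2-SVP, 21.5 kcal/mol at B3LYP/6-31G(d), 22.7 kcal/mol at ωB97M-V/def2-TZVP, 23.1 kcal/mol at ωB97X-D/def2-SVP and 21.6 kcal/mol at B3LYP-D3(BJ)/def2-TZVP. The blind forecast of 20.0 kcal/mol for the barrier in free energy (harmonic, 1 atm) above the complex of the two partners at B3LYP-D3(BJ)/def2-TZVP//B3LYP-D3(BJ)/def2-SVP in the gas phase came out 1.6 kcal/mol too low, which counts as a hit. For steps of this kind the more reliable ωB97M-V/def2-TZVP puts the reaction energy about 8 kcal/mol lower than B3LYP-D3(BJ)/def2-TZVP does, which would make it about -47 kcal/mol in free energy for this step.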